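Let us begin with the ring of atoms in which the bonds change, and you read it off this reaction: `[CH2:1]=[S+:4][O-:7].O=C(c1ccco1)[CH:6]=[CH2:5]>>O=C(c1ccco1)[C@H:6]1[CH2:1][S:4][O:7][CH2:5]1`. Which atoms make that ring? Go by the labels: at the saddle point the reacting atoms C1, S4, O7, C5 and C6 form a ring of five atoms, and the transition state is endo, with the ketone carbonyl group s-cis to the C5-C6 double bond.

As drawn, from left to right, this step is a 1,3-dipolar cycloaddition of a sulfine (a thiocarbonyl oxide) to an alkene.

Now take the two molecules in turn. On the left stands `[CH2:1]=[S+:4][O-:7]`, the sulfine: a chain of three heavy atoms, with the methylene carbon C1 double-bonded to S4, and S4 joined to O7. As drawn, S4 carries the formal plus charge and O7 the formal minus charge. Beside it stands `[CH2:5]=[CH:6]C(=O)c1ccco1`, the alkene, in which the methylene end C5 is double-bonded to C6. What does C6 bear? One hydrogen and a ketone carbonyl group, and the carbonyl carbon carries a furan ring, attached through the ring carbon next to the furan oxygen. So the substituent sits on C6 alone, while C5 has just its two hydrogens. C1 has two hydrogens as well, and S4 and O7 bear no group at all.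

Which bonds form? Two of them: C1-C6 and O7-C5. Note which ends meet: the methylene carbon of the sulfine goes to the alkene carbon bearing the ketone, and the oxygen of the sulfine goes to the methylene end of the alkene. And the double bonds? C1-S4 drops to a single bond, and C6-C5 drops to a single bond. Does anything come apart? In the drawing, no: every pair of atoms bonded on the left stays bonded on the right, and the formal charges are gone.

The product is `O=C(c1ccco1)[C@@H:6]1[CH2:5][O:7][S:4][CH2:1]1`, a five-membered ring of three carbons, one sulfur and one oxygen, in which S4 and O7 remain neighbours. C6 now bears the hydrogen, the ketone carbonyl group, C1 and C5, and the drawing gives it one configuration. What about the ketone and the furan? They come through as drawn, still attached to C6.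

At B3LYP-D3(BJ)/def2-SVP in the gas phase: electronic energies, counted from the complex of the two partners; a bond's progress is the share made of its change in Wiberg bond order between the path's two ends. The barrier comes to 11.6 kcal/mol, the reaction energy to -36.1 kcal/mol. The saddle point in numbers: C1-C6 2.36 Å (bond order 0.30) and O7-C5 1.98 Å (bond order 0.43). At the saddle point the two forming bonds have come 36% of their way on the mean; its class, 299 steps computed alike, has a median of 37%, with eight of ten from 33% to 39%: this step lies inside that span. Halved at the median of their reaction energies, -30.6 kcal/mol, these steps show a median of 36% at the saddle points of the more downhill half and of 38% in the other half: in this class the bonds have come less far at the saddle points of the more downhill steps; this step is of the more downhill half. Its class beside two others computed alike, in the order of their median reaction energies; each gives that median and the median of how far the bonds have come at the saddle points: 405 steps of the kind a 1,3-dipolar cycloaddition of a sulfine (a thiocarbonyl oxide) to an alkyne: -57.5 kcal/mol, 30%; this step's own class, 299 steps: -30.6 kcal/mol, 37%; 128 steps of the kind a loss of dihydrogen from a five-membered ring (a 1,4-elimination across the ring): +10.1 kcal/mol, 47%. Within 4 points of the median of this step's class: there lie eight of ten or more of its steps, and so much a next step of the class has to allow for; less far the more downhill that next step is. The def2-SVP basis is too small for the bonds of oxidised sulfur. With the geometries unchanged, a better level, ωB97M-V/def2-TZVP, gives this step a barrier of 19.5 kcal/mol and a reaction energy of -30.0 kcal/mol. At ωB97M-V/def2-TZVP the median reaction energy for this step's class would be about -27 kcal/mol in place of -30.6 kcal/mol. At ωB97M-V/def2-TZVP the median reaction energy for the 1,3-dipolar cycloaddition of a sulfine to an alkyne would be about -50 kcal/mol in place of -57.5 kcal/mol.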